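`C=C/[CH:7]=[N+:5](/C)[O-:8].CC(C)[C:1]#[C:3]C`

What does exchanging the isopropyl group on C1 for a 2-pyridyl ring do to the barrier of this nitrone-alkyne cycloaddition, and to its transition state?

The nitrone `C=C/[CH:7]=[N+:5](/C)[O-:8]` carries a vinyl group on C7 and a methyl group on N5, with O8 as its other reacting end. The alkyne `CC(C)[C:1]#[C:3]C` bears a methyl group on C3 and the isopropyl group on C1; in `C[C:3]#[C:1]c1ccccn1` the 2-pyridyl ring stands on C1 in its place. The reactions as drawn are `C=C/[CH:7]=[N+:5](/C)[O-:8].CC(C)[C:1]#[C:3]C>>C=C[C@H:7]1[N:5](C)[O:8][C:3](C)=[C:1]1C(C)C` and `C=C/[CH:7]=[N+:5](/C)[O-:8].C[C:3]#[C:1]c1ccccn1>>C=C[C@H:7]1[N:5](C)[O:8][C:3](C)=[C:1]1c1ccccn1`. C7-C1 and O8-C3 form, and a ring of five atoms closes. C7-N5 drops to a single bond, and C1-C3 goes from a triple to a double bond. The one change thus sits directly on an atom that gains a bond, while the whole nitrone and the methyl group on C3 are common to both members.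

From these structures the forecaster expected the 2-pyridyl member to have the lower barrier. It reasoned that the ring would pull down the unoccupied orbital of the alkyne and would conjugate with the pi system developing at the transition state. It thought the isopropyl group would raise that orbital and would get in the way of the vinyl group on C7. It argued that both lines pointed the same way, and it expected a clear gap between the two barriers.

Here the level is ωB97M-V/def2-TZVP//B3LYP-D3(BJ)/def2-SVP in the gas phase, energies are told in electronic energy and a barrier is measured from the separated molecules, save where something else is named. On the order of the two barriers, the blind forecast that the 2-pyridyl member would have the lower barrier holds: the barrier in electronic energy above the separated molecules at ωB97M-V/def2-TZVP//B3LYP-D3(BJ)/def2-SVP in the gas phase for the 2-pyridyl member, 11.1 kcal/mol, is lower than that for the isopropyl member, 15.1 kcal/mol. As for the size of the gap, the blind forecast of 3.5 kcal/mol for the gap by which the 2-pyridyl member would lie below the other, both barriers taken in electronic energy above the separated molecules at ωB97M-V/def2-TZVP//B3LYP-D3(BJ)/def2-SVP in the gas phase, came out 0.5 kcal/mol too small, which counts as a hit.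

Between the two members, the barrier in electronic energy above the separated molecules at ωB97M-V/def2-TZVP//B3LYP-D3(BJ)/def2-SVP in the gas phase of the 2-pyridyl member lies 4.0 kcal/mol below that of the isopropyl member. The barrier in electronic energy above the separated molecules at B3LYP-D3(BJ)/def2-SVP in the gas phase for the 2-pyridyl member, 7.6 kcal/mol, is lower than that for the isopropyl member, 11.3 kcal/mol.

Next come the two transition states, each with a ring of five reacting atoms. Charges are IAO charges and bond orders are Wiberg bond orders in the IAO basis, at B3LYP-D3(BJ)/def2-SVP. On the position along the path, the transition state is early in both members. C1 carries the changed group and C7 is its new partner, and the question there is how far C7-C1 has come. The two members are about the same in the mean share of their change in bond order that the two forming bonds have made, the charge on C7 and the charge on C1, all at the transition state. How evenly do C7-C1 and O8-C3 change between them? The synchronicity at the transition state of the isopropyl member, 0.99, is larger than that at the transition state of the 2-pyridyl member, 0.87.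

The step ends in the ring `C=C[C@@H]1C(C(C)C)=C(C)ON1C` for the isopropyl member and `C=C[C@@H]1C(c2ccccn2)=C(C)ON1C` for the 2-pyridyl member. The reaction energy in electronic energy between the separate, relaxed molecules of the two sides at ωB97M-V/def2-TZVP//B3LYP-D3(BJ)/def2-SVP in the gas phase for the isopropyl member, -44.0 kcal/mol, is higher than that for the 2-pyridyl member, -49.2 kcal/mol.

Back at the transition state, the two atoms of the forming O8-C3 bond remain to be looked at. The saddle points show -0.43 e on O8 at the transition state of the isopropyl member and -0.41 e on O8 at the transition state of the 2-pyridyl member. For C3, the alkyne carbon with the methyl group, the charge on C3 at the transition state of the 2-pyridyl member, 0.06 e, is more positive than that at the transition state of the isopropyl member, 0.02 e.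

Does the charge on C3 at the transition state go along with the barrier here?

In this pair the lower barrier in electronic energy above the separated molecules at ωB97M-V/def2-TZVP//B3LYP-D3(BJ)/def2-SVP in the gas phase goes with the more positive charge on C3 at the transition state.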